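`CC(C)(C)[N+:4](=[CH2:7])[O-:2].CC[C:5]#[CH:1]>>CC[C:5]1=[CH:1][O:2][N:4](C(C)(C)C)[CH2:7]1`

`CC(C)(C)[N+:4](=[CH2:7])[O-:2].COC[C:5]#[CH:1]>>COC[C:5]1=[CH:1][O:2][N:4](C(C)(C)C)[CH2:7]1`

The two reactions drawn here belong to one class: read from left to right, each is a 1,3-dipolar cycloaddition of a nitrone to an alkyne.

Both reactions start from one and the same nitrone: a methylene carbon, C7, is double-bonded to a positively charged nitrogen, N4, which also carries a tert-butyl group and the negatively charged oxygen O2. Its partner in each case is a terminal alkyne, with the triple bond between C5 and C1 and a hydrogen on C1. Two bonds form in both reactions: C7-C5 and O2-C1 are the new bonds. C7-N4 drops to a single bond, and C5-C1 drops to a double bond. Nothing leaves either molecule: each product holds all the atoms of its two partners. The one thing changed is the group on C5. In the ethyl member it is a two-carbon chain; in the methoxymethyl member it is a methylene carbon bonded to C5 and to an oxygen that carries a methyl group. In each member the group sits directly on a reacting atom, C5, which takes up the new bond to C7. The products are five-membered rings, read round as C5, C1, O2, N4, C7, with a double bond between C5 and C1 and the tert-butyl group on N4.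

A barrier means, for both members, the height above the separated molecules; the geometries come from B3LYP-D3(BJ)/def2-SVP for both kinds of energy, the harmonic frequencies from the same level; the level and the medium stay the same throughout: B3LYP-D3(BJ)/def2-SVP, in the gas phase; a gap is called only where it is larger than 1.0 kcal/mol; a free energy here means 298.15 K and an ideal gas at 1 atm for every molecule; from two separated molecules a barrier in free energy also counts the free motion that is lost when the two move as one at the saddle point, which the electronic energy leaves out. In electronic energy the barrier is 10.2 kcal/mol for the ethyl member and 6.6 kcal/mol for the methoxymethyl member; between the two lies a gap of 3.6 kcal/mol, the methoxymethyl member being the lower. In free energy, the ethyl member has a barrier of 23.6 kcal/mol and the methoxymethyl member one of 20.8 kcal/mol; between the two lies a gap of 2.8 kcal/mol, the methoxymethyl member being the lower. The change from electronic energy to free energy moves the ethyl member's barrier by +13.4 kcal/mol and the methoxymethyl member's by +14.2 kcal/mol; the gap between the two, counted as the methoxymethyl member's barrier less the ethyl member's, changes from -3.6 kcal/mol to -2.8 kcal/mol, by 0.8 kcal/mol. For the 332 pairs counted in this class, which 337 reactions make up, the same change of the kind of energy moves a barrier by 13.5 kcal/mol in the median and a pair's gap by 0.4 kcal/mol, sizes without sign; eight of ten gaps move by 0.9 kcal/mol or less; counted over the 222 pairs whose gap is called in electronic energy: the same order in free energy in 196, the other order in none, too close to call in 26; the count takes in this pair too. When a further pair of the class is taken up, take the gap in electronic energy as the estimate of the gap in free energy, usually to within 0.9 kcal/mol; the barriers themselves move at least twice as far: 13.5 kcal/mol in the median against 0.4 kcal/mol; how true the harmonic treatment is lies outside these numbers. With 0.8 kcal/mol, the move of this pair's gap lies within the allowance of 0.9 kcal/mol; the order of the two holds, with the methoxymethyl member the lower in electronic energy as in free energy.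

How often such an estimate holds was counted on some computed cases of the class; for further cases it may hold less often.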